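`c1ccc(O[C@@H:9]([CH:3]=[CH2:7])[O:1][C:5]#[N:6])cc1`

Six atoms make up the ring where the bonds change: going round, C7, C3, C9, O1, C5, N6, and from N6 back across the gap to C7. In the reactant, `c1ccc(O[C@@H:9]([CH:3]=[CH2:7])[O:1][C:5]#[N:6])cc1`, five of those six links are real bonds, and the gap between N6 and C7 is the open one.

Reading the reactant atom by atom: C7 is a terminal methylene end, doubly bonded to C3. C3 carries one hydrogen and links the vinyl unit to C9. C9 is the stereocentre and holds four different things: one hydrogen, C3, the phenoxy group through its oxygen, and O1. O1 carries C5, and C5 is the carbon of the cyano group, triple-bonded to N6. The phenoxy group sits directly on the reacting atom C9, but its oxygen and the phenyl ring stay outside the six-atom ring. C3 and C7 bear hydrogens alone.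

What happens at these atoms: N6-C7 forms and O1-C9 breaks. Around the ring, C5-O1 rises to a double bond, C9-C3 rises to a double bond, C3-C7 drops to a single bond, and N6-C5 goes from triple to double. No atom enters or leaves, so the two ends are isomers.

The product is `c1ccc(O/[CH:9]=[CH:3]\[CH2:7][N:6]=[C:5]=[O:1])cc1`. C7 is now a methylene group between C3 and N6, and N6, C5 and O1 form an isocyanate group with O1 at its terminal end. The phenoxy group stays on C9, which has become an alkene carbon with one hydrogen, and the stereocentre of the reactant is gone. The alkene is drawn with the phenoxy group and the C7 methylene group on the same side.

For this reaction's class there is a card, counted over 48 reactions that we computed ourselves; as drawn, each is a [3,3]-sigmatropic rearrangement of an allylic cyanate or thiocyanate to an isocyanate or isothiocyanate, and each has a path that joins its two ends; all of them are computed here along the path that forms the new stereogenic double bond in the (Z) form, and start from an allyl cyanate or allyl thiocyanate. The level is ωB97M-V/def2-TZVP//B3LYP-D3(BJ)/def2-SVP in the gas phase, the energies are electronic, and a barrier counts from the minimum at the reactant end of the path. Eight of ten barriers of the card lie between 14.2 kcal/mol and 19.8 kcal/mol; the median is 17.6 kcal/mol. With each member left out in turn, the median of the others misses its barrier by 2.0 kcal/mol on the mean and comes within two kcal/mol for 67% of them. Made without this reaction, the estimate is 17.6 kcal/mol. Computed for this reaction itself, the barrier is 14.9 kcal/mol. That lies inside the span of the card's middle eight tenths. At 2.7 kcal/mol too high, the estimate's miss is larger than the card's mean error of 2.0 kcal/mol. At the saddle point, for N6-C7 the card's middle eight tenths run from 2.40 Å to 2.65 Å, the card's estimate is 2.56 Å, the calculated length 2.63 Å; for O1-C9 the card's middle eight tenths run from 1.97 Å to 2.13 Å, the card's estimate is 2.04 Å, the calculated length 2.11 Å. The saddle point is early, judged by how far the bond changes have come.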